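`COC(=O)[C:5]1=[C:8](c2ccoc2)[C@@H:9]2O[C@H:7]1[CH:1]=[CH:2]2`

Read as drawn, the reactant carries its substituents on the two carbons of one double bond: C5 bears the methyl ester group, and C8 bears a furan ring, attached through a ring carbon that has no bond to the ring oxygen. Next to these, C7 is bonded to C5 and C9 is bonded to C8, and a single oxygen bridges C7 and C9. C7 is also joined to C1 and C9 to C2, and C1 and C2 share the second carbon-carbon double bond of the bicyclic frame.

The step in question is `COC(=O)[C:5]1=[C:8](c2ccoc2)[C@@H:9]2O[C@H:7]1[CH:1]=[CH:2]2>>COC(=O)[C:5]#[C:8]c1ccoc1.o1[cH:9][cH:2][cH:1][cH:7]1`. As drawn, from left to right, this step is a retro-Diels-Alder loss of an alkyne from a 7-oxanorbornadiene to a furan. Two bonds break, C9-C8 and C7-C5. On the right, C5 and C8 are drawn with a triple bond between them, and C7, C1, C2 and C9 are drawn with the oxygen as a furan ring.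

How high does the saddle point of this step lie above the reactant? And how far does that height move from one kind of energy to the next, when the saddle point itself stays the same?

Barriers are counted from the reactant at its lowest located minimum; unless something else is named they are given in electronic energy, in the gas phase, at ωB97M-V/def2-TZVP//B3LYP-D3(BJ)/def2-SVP. On this footing the reactant faces a barrier in electronic energy above the reactant at its lowest located minimum at ωB97M-V/def2-TZVP//B3LYP-D3(BJ)/def2-SVP in the gas phase that comes to 44.0 kcal/mol. The next rung of the ladder is a barrier in electronic energy with zero-point energy above the reactant at its lowest located minimum at ωB97M-V/def2-TZVP//B3LYP-D3(BJ)/def2-SVP in the gas phase that comes to 41.5 kcal/mol. Above that rung stands a barrier in enthalpy above the reactant at its lowest located minimum at ωB97M-V/def2-TZVP//B3LYP-D3(BJ)/def2-SVP in the gas phase that comes to 42.2 kcal/mol. With the harmonic treatment, the calculation arrives at a barrier in free energy (harmonic, 1 atm) above the reactant at its lowest located minimum at ωB97M-V/def2-TZVP//B3LYP-D3(BJ)/def2-SVP in the gas phase that comes to 39.8 kcal/mol.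

What does the treatment of the low modes do to this free energy? The treatment after Grimme yields a barrier in free energy (low modes after Grimme, 1 atm) above the reactant at its lowest located minimum at ωB97M-V/def2-TZVP//B3LYP-D3(BJ)/def2-SVP in the gas phase that comes to 40.5 kcal/mol. Seen at the level of the geometry itself, going from electronic energy to free energy (low modes after Grimme, 1 atm) at B3LYP-D3(BJ)/def2-SVP in the gas phase lowers the barrier, counted from the reactant at its lowest located minimum, by 3.4 kcal/mol.

One choice remains on the ladder. The standard state of a free energy for a dissolved species is the fixed reference concentration at which that species is counted. With this reference, the harmonic treatment gives a barrier in free energy (harmonic, 1 M) above the reactant at its lowest located minimum at ωB97M-V/def2-TZVP//B3LYP-D3(BJ)/def2-SVP in the gas phase that comes to 39.8 kcal/mol. The treatment after Grimme gives a barrier in free energy (low modes after Grimme, 1 M) above the reactant at its lowest located minimum at ωB97M-V/def2-TZVP//B3LYP-D3(BJ)/def2-SVP in the gas phase that comes to 40.5 kcal/mol.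

Where does the step lead? The step closes with a 17.0 kcal/mol reaction energy in electronic energy between the minima at the two ends of the path at ωB97M-V/def2-TZVP//B3LYP-D3(BJ)/def2-SVP in the gas phase. It also carries a 14.0 kcal/mol reaction energy in electronic energy between the minima at the two ends of the path at B3LYP-D3(BJ)/def2-SVP in the gas phase.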